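Notes to self on the lactam rearrangement `O=[C:2]1[C@@H]([CH3:5])C[NH:8]1>>O=[C:2]1[C@H](C[NH2:8])[CH2:5]1`.

Start with what is drawn. The reactant `[CH3:5][C@H]1C[NH:8][C:2]1=O` is a four-membered ring that holds the amide: C2 is the carbonyl carbon, bonded to its oxygen, to the ring nitrogen N8 and to the stereocentre carbon. That stereocentre carries the methyl group C5, and H5 is one of the methyl hydrogens. N8 has one hydrogen of its own and is tied on its other side to the ring methylene. C5 and C2 are both attached to the stereocentre, so C5 is two bonds away from C2.

The product `[NH2:8]C[C@@H]1[CH2:5][C:2]1=O` is a three-membered ring ketone with an aminomethyl arm on the stereocentre. Reading the two drawings against each other gives the list of changes. C5-H5 breaks and N8-C2 breaks. C5-C2 forms, closing the small carbon ring, and N8-H5 forms, turning the ring nitrogen into a free amino group. Two bonds break, two bonds form, all in the same step.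

At the saddle point the reacting atoms C5, H5, N8 and C2 form a ring of four atoms. The hydrogen goes from the methyl carbon to the nitrogen while the carbonyl carbon changes partner from nitrogen to carbon.

The saddle point and the minima on both sides were optimised at B3LYP-D3(BJ)/def2-SVP in the gas phase; the remaining levels are single points on those structures. Questions to keep open. How high is the barrier for this four-atom exchange? What does the dispersion term do to it? How far does the number differ when the level is changed?

Convention before any number: energies are given in electronic energy at B3LYP-D3(BJ)/def2-SVP in the gas phase, unless something else is named, and a barrier is counted from the minimum at the reactant end of the path.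

Shifts before absolute values. For the dispersion term alone, at B3LYP-D3(BJ)/def2-SVP, in electronic energy, the D3(BJ) dispersion term moves the barrier, counted from the minimum at the reactant end of the path, by 1.0 kcal/mol, which counts as about the same. Next level in the list: in electronic energy in the gas phase, the change from B3LYP-D3(BJ)/def2-SVP to M06-2X/def2-TZVP//B3LYP-D3(BJ)/def2-SVP lowers the barrier, counted from the minimum at the reactant end of the path, by 1.5 kcal/mol. And for the third one, in electronic energy in the gas phase, the change from B3LYP-D3(BJ)/def2-SVP to ωB97M-V/def2-TZVP//B3LYP-D3(BJ)/def2-SVP lowers the barrier, counted from the minimum at the reactant end of the path, by 2.7 kcal/mol.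

Now the barriers themselves, same order of levels: keeping the structures of the saddle point and of the minima on both sides as B3LYP-D3(BJ)/def2-SVP gave them, the barrier in electronic energy above the minimum at the reactant end of the path in the gas phase is 92.4 kcal/mol at B3LYP-D3(BJ)/def2-SVP, 93.4 kcal/mol at B3LYP/def2-SVP, 90.9 kcal/mol at M06-2X/def2-TZVP and 89.7 kcal/mol at ωB97M-V/def2-TZVP.

Reaction energies get their own paragraph; the question is where the aminomethyl ketone lies against the lactam. At the geometry's own level the calculation finds a 39.2 kcal/mol reaction energy in electronic energy between the minima at the two ends of the path at B3LYP-D3(BJ)/def2-SVP in the gas phase. With the dispersion term left out the result is a 39.0 kcal/mol reaction energy in electronic energy between the minima at the two ends of the path at B3LYP/def2-SVP//B3LYP-D3(BJ)/def2-SVP in the gas phase. The next single point yields a 35.0 kcal/mol reaction energy in electronic energy between the minima at the two ends of the path at M06-2X/def2-TZVP//B3LYP-D3(BJ)/def2-SVP in the gas phase. The final entry for my summary card is a 37.0 kcal/mol reaction energy in electronic energy between the minima at the two ends of the path at ωB97M-V/def2-TZVP//B3LYP-D3(BJ)/def2-SVP in the gas phase.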